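In `C[CH:7]=[N+:2]=[N-:6].Fc1c(F)c(F)c(C[C:3]#[CH:9])c(F)c1F>>C[C@@H:7]1[N:2]=[N:6][C:3](Cc2c(F)c(F)c(F)c(F)c2F)=[CH:9]1`, C7 carries a methyl group and one hydrogen and is bonded to N2, which stands between C7 and N6 and bears the formal positive charge, while N6 bears the formal negative charge. On the other partner, C9 is the terminal carbon of the triple bond and carries one hydrogen. Its neighbour C3 carries a methylene group, and that methylene group links the triple bond to a benzene ring with five fluorine atoms.

The step drawn here, read from left to right, is a 1,3-dipolar cycloaddition of a diazo compound to an alkyne.

The drawing names the two new bonds, C7-C9 and N6-C3. With N2 between C7 and N6, these two bonds close a ring of five atoms in the product. C7-N2 drops to a single bond, and C9-C3 is a triple bond on the left and a double bond on the right. The saddle point and the minima on both sides were optimised at B3LYP-D3(BJ)/def2-SVP, and at that saddle point the reacting atoms form a ring of five atoms. Every other level here is a single point on those structures. How high is the barrier for this step, and what number does each of the other levels give for the same saddle point?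

The level is B3LYP-D3(BJ)/def2-SVP in the gas phase, the energies are given in electronic energy and a barrier is counted from the separated molecules, unless something else is named. For the optimised structures, the calculation gives a 9.6 kcal/mol barrier in electronic energy above the separated molecules at B3LYP-D3(BJ)/def2-SVP in the gas phase. A single point with the next level gives a 15.2 kcal/mol barrier in electronic energy above the separated molecules at B3LYP/def2-SVP//B3LYP-D3(BJ)/def2-SVP in the gas phase. The remaining level, with its own functional and basis set, yields a 12.2 kcal/mol barrier in electronic energy above the separated molecules at M06-2X/6-311+G(d,p)//B3LYP-D3(BJ)/def2-SVP in the gas phase.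

What separates the two ends of the step? For the optimised minima, the answer is a reaction energy of -58.3 kcal/mol in electronic energy between the separate, relaxed molecules of the two sides at B3LYP-D3(BJ)/def2-SVP in the gas phase. The first single-point level assigns the step a reaction energy of -52.1 kcal/mol in electronic energy between the separate, relaxed molecules of the two sides at B3LYP/def2-SVP//B3LYP-D3(BJ)/def2-SVP in the gas phase. The second assigns it a reaction energy of -58.6 kcal/mol in electronic energy between the separate, relaxed molecules of the two sides at M06-2X/6-311+G(d,p)//B3LYP-D3(BJ)/def2-SVP in the gas phase.

How far, then, does the barrier of each single-point level lie from the barrier at the level of the geometry? Set against B3LYP-D3(BJ)/def2-SVP, B3LYP/def2-SVP//B3LYP-D3(BJ)/def2-SVP raises the barrier, counted from the separated molecules, by 5.6 kcal/mol; both barriers are in electronic energy in the gas phase. For the remaining level, set against B3LYP-D3(BJ)/def2-SVP, M06-2X/6-311+G(d,p)//B3LYP-D3(BJ)/def2-SVP raises the barrier, counted from the separated molecules, by 2.6 kcal/mol; both barriers are in electronic energy in the gas phase.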